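`CC(=O)[C@@H:2]([CH2:7]c1ccccc1)[O:6][CH:9]=[O:3]>>CC(=O)/[CH:2]=[CH:7]\c1ccccc1.[O:6]=[CH:9][OH:3]`

`CC(=O)[C@@H:2]([CH2:7]C(C)C)[O:6][CH:9]=[O:3]>>CC(=O)/[CH:2]=[CH:7]\C(C)C.[O:6]=[CH:9][OH:3]`

Taken from left to right as drawn, each of the two reactions is an ester pyrolysis (syn elimination of an acid from a carboxylic or carbonic ester).

In the phenyl member and the isopropyl member alike, the left-hand side is a single molecule, the right-hand side consists of two molecules, and the reacting atoms carry the same labels. On the left-hand side, C2 carries an acetyl group and the oxygen O6 of a formate ester, whose carbon C9 is double-bonded to O3. C2 is also bonded to C7, which carries H7. The right-hand side consists of an unsaturated ketone, which holds C2 and C7, and formic acid, which holds O6, C9, O3 and H7. H7-O3 forms as a new bond. H7-C7 and C2-O6 break. C7-C2 rises to a double bond, O6-C9 rises to a double bond, and C9-O3 drops to a single bond. The one group changed from one member to the other is phenyl in the phenyl member and isopropyl in the isopropyl member. On the left-hand side this group sits on C7, an atom whose bonds change, and next to C2. On the right-hand side it sits on the same atom, now a carbon of the double bond in the ketone.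

Reaction energies are ranked with their signs, the more negative being the lower, and not ranked at 1.0 kcal/mol or less apart; the same structures, those optimised at B3LYP-D3(BJ)/def2-SVP, are used at both levels; the four reaction energies are electronic energies, computed for the gas phase; a reaction energy is, for both members, the difference between the separate, relaxed molecules of the two sides, left-hand side subtracted from right-hand side.

At M06-2X/def2-TZVP the reaction energy of the phenyl member is 19.2 kcal/mol and that of the isopropyl member 16.5 kcal/mol: a difference of 2.7 kcal/mol, and the isopropyl member lies lower.

Taken at ωB97M-V/def2-TZVP, the reaction energy is 19.3 kcal/mol in the phenyl member's case and 16.4 kcal/mol in the isopropyl member's; the two differ by 2.9 kcal/mol, with the isopropyl member the lower.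

On paper, the isopropyl member's reaction forwards and the phenyl member's backwards add up to an exchange, whose energy is the isopropyl member's reaction energy less the phenyl member's.

Putting ωB97M-V/def2-TZVP in place of M06-2X/def2-TZVP shifts the phenyl member's reaction energy by +0.1 kcal/mol and the isopropyl member's by -0.1 kcal/mol; with its sign, the difference is -2.7 kcal/mol before and -2.9 kcal/mol after the change, 0.2 kcal/mol apart.

Within the class (202 counted pairs from 216 reactions), one reaction energy shifts by 0.3 kcal/mol and a pair's difference by 0.3 kcal/mol (median sizes); in eight pairs out of ten the difference changes by 0.8 kcal/mol at most; ranking is possible at M06-2X/def2-TZVP for 122 pairs: at ωB97M-V/def2-TZVP the ranking comes out the same in 110, opposite in none, too close to call in 12; this pair was itself counted for the class.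

If a further pair from the class is to be judged, estimate the difference at ωB97M-V/def2-TZVP by the one at M06-2X/def2-TZVP; eight times out of ten the two lie within 0.8 kcal/mol; the ranking is kept in 110 of 122 ranked pairs; here the difference is no steadier than a single reaction energy, whose median shift is 0.3 kcal/mol against 0.3 kcal/mol; whether either level is right in itself, these counts do not say.

This pair's own difference changes by 0.2 kcal/mol between the two settings, within the rule's 0.8 kcal/mol; the isopropyl member stays the lower member, at M06-2X/def2-TZVP and at ωB97M-V/def2-TZVP.

How often such an estimate holds was counted on some computed cases of the class; for further cases it may hold less often.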